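Start with what sits on and next to the named atoms in this reaction: `C[N:2](C)[C:3][CH2:8]C1CCCC1>>C[N:2](C)/[CH:3]=[CH:8]\C1CCCC1`. The step drawn here, read from left to right, is a 1,2-shift of hydrogen in a singlet carbene.

What do you see on the left? There is a dimethylamino group: N2 carries two methyl groups and is bonded to C3. Which atom is the carbene carbon? That is C3, drawn with two bonds, one to N2 and one to C8, and with no hydrogen on it. Next to it stands C8, a methylene carbon, which bears H8, a second hydrogen and a cyclopentyl group. Look at that substituent on its own for a moment. It is a saturated ring of five carbons, joined to the chain through one ring carbon, and none of its atoms has a label. The two methyl groups have no labels either.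

So how many molecules are involved? Just one. The left and right structures are isomers, with the same atoms on both sides of the arrow.

Which bonds change? Read them off the labels. H8-C8 breaks. H8-C3 forms. C8-C3 rises to a double bond. Where does H8 belong, then? It belongs to C8 on the left and to C3 on the right. And what about the link between N2 and C3? It is drawn as a single line on both sides of the arrow, and N2 keeps both of its methyl groups. The second hydrogen on C8 stays on C8, and the cyclopentyl group stays there too.

What is new on the right? There is a carbon-carbon double bond between C3 and C8, and C3 now bears a hydrogen, the former H8, beside the dimethylamino group.

Both barriers count from the reactant at its lowest located minimum, at B3LYP-D3(BJ)/def2-SVP, with geometries and harmonic frequencies of that level, as an ideal gas at 298.15 K and 1 atm; in this class one molecule passes through the saddle point. Added here are the changes in zero-point energy and thermal enthalpy and the entropy term, which is minus the temperature times the change in entropy. This reaction's barrier: 31.9 kcal/mol in electronic energy, 28.7 kcal/mol in free energy; the correction is -3.2 kcal/mol. The entropy term alone comes to -0.6 kcal/mol: a single molecule keeps its translation and nearly all its rotation on the way to the saddle point. 117 reactions of the class are counted: their median correction is -1.6 kcal/mol, and four of five run from -2.6 kcal/mol to -0.8 kcal/mol; here it lies under that range. A margin of 1.0 kcal/mol around the electronic barrier less 1.6 kcal/mol took in at least four in five of these reactions: keep it for a further reaction. What the median correction gives here, 30.3 kcal/mol, misses the computed 28.7 kcal/mol by 1.6 kcal/mol: outside the margin.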